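`CC(C)(C)[CH:3]=[N+:6]=[N-:1].CO[C:8]#[CH:7]`

Let us start at the board with what is drawn. A tert-butyl group and one hydrogen sit on C3, which is bonded to N6, and N6 is bonded to the terminal N1. In the other partner, a methoxy group sits on C8, and C7 carries one hydrogen. Here is the step: `CC(C)(C)[CH:3]=[N+:6]=[N-:1].CO[C:8]#[CH:7]>>CO[C:8]1=[CH:7][C@H:3](C(C)(C)C)[N:6]=[N:1]1`. The step drawn here, read from left to right, is a 1,3-dipolar cycloaddition of a diazo compound to an alkyne. The new bonds are C3-C7 and N1-C8, while C3-N6 drops to a single bond and C7-C8 drops from a triple to a double bond. The product ring has five atoms.

What would we make of this from the structures alone? The forecaster reasoned that the methoxy group would push electron density onto C7 and leave C8 as the electrophilic end. It reasoned that C3 would be the nucleophilic end of the dipole. The forecaster judged the pairing of C3 with C7 to be mismatched. The forecaster thought both partners electron-rich and expected a wider orbital gap. A barrier above that of a well-matched pair would be expected, with an added cost from the tert-butyl group as C3 pyramidalises. For the energy of reaction, the forecaster expected a strongly negative value, with two pi bonds traded for two new sigma bonds. It also expected some stabilisation from the methoxy group conjugating with the new double bond.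

Now we need numbers, and what follows is electronic energy at ωB97M-V/def2-TZVP on geometries from B3LYP-D3(BJ)/def2-SVP in the gas phase, with each barrier counted from the separated molecules, wherever nothing else is named. The calculation arrives at a barrier of 14.9 kcal/mol in electronic energy above the separated molecules at ωB97M-V/def2-TZVP//B3LYP-D3(BJ)/def2-SVP in the gas phase. The blind forecast of 22.0 kcal/mol for the barrier in electronic energy above the separated molecules at ωB97M-V/def2-TZVP//B3LYP-D3(BJ)/def2-SVP in the gas phase turned out 7.1 kcal/mol too high.

From where do we count, though? The two partners also form a complex, and from that minimum we get a barrier of 18.3 kcal/mol in electronic energy above the complex of the two partners at ωB97M-V/def2-TZVP//B3LYP-D3(BJ)/def2-SVP in the gas phase. Let us look at the gap between the two zeros on the level of the geometries. Counted from the complex of the two partners the barrier in electronic energy at B3LYP-D3(BJ)/def2-SVP in the gas phase is 5.0 kcal/mol higher than counted from the separated molecules. The depth of the complex is no sharp number here: in a double-zeta basis close partners borrow each other's basis functions, and that lowers both the complex and the transition state by a few kcal/mol against the separated molecules.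

Next we keep the geometries and change the level. On the geometries optimised at B3LYP-D3(BJ)/def2-SVP, the saddle point's and those of the minima on both sides, the barrier in electronic energy above the separated molecules in the gas phase comes to 10.8 kcal/mol at B3LYP-D3(BJ)/def2-SVP, 16.1 kcal/mol at B3LYP/6-31G(d), 15.2 kcal/mol at ωB97X-D/6-311+G(d,p), 16.7 kcal/mol at ωB97X-D/def2-TZVP and 14.9 kcal/mol at ωB97M-V/def2-TZVP. We can take the shifts one at a time. Going from B3LYP-D3(BJ)/def2-SVP to B3LYP/6-31G(d)//B3LYP-D3(BJ)/def2-SVP, in electronic energy in the gas phase, raises the barrier, counted from the separated molecules, by 5.3 kcal/mol. Then, going from B3LYP-D3(BJ)/def2-SVP to ωB97X-D/6-311+G(d,p)//B3LYP-D3(BJ)/def2-SVP, in electronic energy in the gas phase, raises the barrier, counted from the separated molecules, by 4.4 kcal/mol. And going from B3LYP-D3(BJ)/def2-SVP to ωB97X-D/def2-TZVP//B3LYP-D3(BJ)/def2-SVP, in electronic energy in the gas phase, raises the barrier, counted from the separated molecules, by 5.9 kcal/mol.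

Where does the step lead? The path ends with a reaction energy of -65.3 kcal/mol in electronic energy between the minima at the two ends of the path at ωB97M-V/def2-TZVP//B3LYP-D3(BJ)/def2-SVP in the gas phase. We also have a reaction energy of -61.6 kcal/mol in electronic energy between the minima at the two ends of the path at B3LYP-D3(BJ)/def2-SVP in the gas phase. The calculation adds a reaction energy of -68.7 kcal/mol in electronic energy between the separate, relaxed molecules of the two sides at ωB97M-V/def2-TZVP//B3LYP-D3(BJ)/def2-SVP in the gas phase. The blind forecast of -46.0 kcal/mol for the reaction energy in electronic energy between the separate, relaxed molecules of the two sides at ωB97M-V/def2-TZVP//B3LYP-D3(BJ)/def2-SVP in the gas phase turned out 22.7 kcal/mol too high.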